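`COC/[CH:5]=[CH:2]/[CH:4]=[CH2:3].c1coc(C[CH:7]=[O:8])n1`

C5 carries a methoxymethyl group and is the substituted end of the diene chain, while C3 is its bare methylene end. C7 is an aldehyde carbon with a methylene arm that leads to an oxazole ring, and O8 is the carbonyl oxygen on C7.

The step as drawn: `COC/[CH:5]=[CH:2]/[CH:4]=[CH2:3].c1coc(C[CH:7]=[O:8])n1>>COC[C@H:5]1[CH:2]=[CH:4][CH2:3][O:8][C@@H:7]1Cc1ncco1`.

The step drawn here, read from left to right, is a hetero-Diels-Alder reaction of a diene with a heterodienophile.

Two bonds form, C5-C7 and C3-O8. C7-O8 drops to a single bond. C5-C2 drops to a single bond. C4-C3 drops to a single bond. C2-C4 rises to a double bond. The product ring has six atoms, one of them oxygen. The path is exo, and the reacting atoms form a ring of six atoms at the transition state.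

The forecaster judged the aldehyde to be unactivated, with only an alkyl arm and a weak inductive pull from the ring on the carbonyl carbon. It thought the diene only mildly electron-rich because the ether oxygen was insulated from the diene. It concluded that neither partner would help the thermal reaction along.

For the far end of the path, the forecaster reasoned that two pi bonds would give two sigma bonds. It argued that the carbonyl pi bond was strong and that the new carbon-oxygen sigma bond would only partly make up for it. It expected the reaction to release less energy than an all-carbon analogue.

Time to pin down the energies. The level is ωB97M-V/def2-TZVP//B3LYP-D3(BJ)/def2-SVP in the gas phase, the energies are given in electronic energy and a barrier is counted from the separated molecules, unless something else is named.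

The saddle point sits at a 24.2 kcal/mol barrier above the separated molecules, in electronic energy at ωB97M-V/def2-TZVP//B3LYP-D3(BJ)/def2-SVP in the gas phase.

The blind forecast of 32.0 kcal/mol for the barrier in electronic energy above the separated molecules at ωB97M-V/def2-TZVP//B3LYP-D3(BJ)/def2-SVP in the gas phase proved 7.8 kcal/mol too high.

Zero-point energy comes next, with a 27.1 kcal/mol barrier above the separated molecules, in electronic energy with zero-point energy at ωB97M-V/def2-TZVP//B3LYP-D3(BJ)/def2-SVP in the gas phase. For enthalpy, the calculation has a 25.9 kcal/mol barrier above the separated molecules, in enthalpy at ωB97M-V/def2-TZVP//B3LYP-D3(BJ)/def2-SVP in the gas phase. Free energy brings a 41.6 kcal/mol barrier above the separated molecules, in free energy (harmonic, 1 atm) at ωB97M-V/def2-TZVP//B3LYP-D3(BJ)/def2-SVP in the gas phase. Low modes after Grimme bring a 42.2 kcal/mol barrier above the separated molecules, in free energy (low modes after Grimme, 1 atm) at ωB97M-V/def2-TZVP//B3LYP-D3(BJ)/def2-SVP in the gas phase.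

The standard state of a dissolved species is the reference concentration its free energy is quoted at. Switching the standard state, the harmonic route arrives at a 39.7 kcal/mol barrier above the separated molecules, in free energy (harmonic, 1 M) at ωB97M-V/def2-TZVP//B3LYP-D3(BJ)/def2-SVP in the gas phase. The Grimme route arrives at a 40.3 kcal/mol barrier above the separated molecules, in free energy (low modes after Grimme, 1 M) at ωB97M-V/def2-TZVP//B3LYP-D3(BJ)/def2-SVP in the gas phase.

Now where the step leads. The path ends with a reaction energy of -25.6 kcal/mol between the minima at the two ends of the path, in electronic energy at ωB97M-V/def2-TZVP//B3LYP-D3(BJ)/def2-SVP in the gas phase. The geometry method has a reaction energy of -22.7 kcal/mol between the minima at the two ends of the path, in electronic energy at B3LYP-D3(BJ)/def2-SVP in the gas phase. The two sides show a reaction energy of -29.4 kcal/mol between the separate, relaxed molecules of the two sides, in electronic energy at ωB97M-V/def2-TZVP//B3LYP-D3(BJ)/def2-SVP in the gas phase.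

The blind forecast of -17.0 kcal/mol for the reaction energy in electronic energy between the separate, relaxed molecules of the two sides at ωB97M-V/def2-TZVP//B3LYP-D3(BJ)/def2-SVP in the gas phase proved 12.4 kcal/mol too high.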